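`C=[CH:6][O:9]O.C[CH:4]=[CH2:3]`

Question: propene can add across the C6-O9 bond of a vinyl hydroperoxide in two orientations; which bonds change in each, what does each saddle point look like, and how do the two barriers compare?

The reactants are `C=[CH:6][O:9]O` and `C[CH:4]=[CH2:3]`. In the hydroperoxide, C6 belongs to a vinyl group and is bonded to O9, and O9 carries the hydroxyl oxygen. In propene, C3 is the terminal methylene carbon, and C4 carries the methyl group. The fork lies in which alkene carbon meets which partner atom. In channel 1, `C=[CH:6][O:9]O.C[CH:4]=[CH2:3]>>C=[CH:6][CH2:3][C@@H:4](C)[O:9]O`, C3-C6 forms, C4-O9 forms and C6-O9 breaks, which gives `C=CC[C@@H](C)OO`. In channel 2, `C=[CH:6][O:9]O.C[CH:4]=[CH2:3]>>C=[CH:6][CH:4](C)[CH2:3][O:9]O`, C4-C6 forms, C3-O9 forms and C6-O9 breaks, which gives `C=[CH:6][CH:4](C)[CH2:3][O:9]O`. In both channels C4-C3 drops to a single bond, and the four reacting atoms make a ring of four at the transition state.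

What would one expect from the structures alone? The forecaster reasoned that O9 would depart with electron density while C6 acts as the carbon electrophile toward the alkene. It reasoned that bonding C6 to the terminal carbon would put positive character on the methyl-bearing carbon, and that the methyl group would stabilise it. In the reversed orientation, the forecaster argued, that positive character would sit on the unsubstituted carbon, which should have nothing to support it. The forecaster thought that the vinyl fragment would also find more room at the terminal carbon than next to the methyl group. The forecaster expected that channel 1 would have the lower barrier, by a moderate margin.

Now the saddle points. For channel 1 the calculation gives C3-C6 at 1.76 Å and C4-O9 at 1.97 Å and C6-O9 at 1.63 Å at the transition state of channel 1. For channel 2 it gives C4-C6 at 1.82 Å and C3-O9 at 1.86 Å and C6-O9 at 1.62 Å at the transition state of channel 2. On what the two share: the two channels are about the same in the C6-O9 distance and the charge on C6, all at the transition state. On the two bonds to oxygen in each ring: C4-O9 at the transition state of channel 1, 1.97 Å, is longer than C6-O9, 1.63 Å, and C3-O9 at the transition state of channel 2, 1.86 Å, is longer than C6-O9, 1.62 Å.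

A word on the quantities used next: the charges are IAO charges and the bond orders are of Wiberg's kind, in the IAO basis, at B3LYP-D3(BJ)/def2-SVP on the data set's geometries. On the two forming bonds of channel 1: C3-C6 is further along than C4-O9 at the transition state of channel 1. Set against the breaking bond, at the transition state of channel 1, C3-C6 is further along than C6-O9, and C4-O9 and C6-O9 are about equally far along at the transition state of channel 1. For the other orientation, at the transition state of channel 2, C4-C6 is further along than C6-O9. On the position of the saddle points: the transition state is central in both channels.

The charges on the two alkene carbons speak to the question of polarisation. The calculation finds C4 with a charge of 0.01 e at the transition state of channel 1, C3 with a charge of -0.28 e and O9 with a charge of -0.23 e. In the other ring it finds C3 with a charge of -0.14 e at the transition state of channel 2, C4 with a charge of -0.12 e and O9 with a charge of -0.21 e.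

For the energies, energies are given in electronic energy at B3LYP-D3/TZVP in the gas phase, unless something else is named, and a barrier is counted from the separate reactants, each as the data set optimised it on its own. The energies are the RGD1 data set's own, at B3LYP-D3/TZVP; the set assigned each saddle point to its reaction with a trained classifier and reports no path followed from any of them at a DFT level; bond orders and charges are ours, at B3LYP-D3(BJ)/def2-SVP on the data set's geometries. On the two product sides: the reaction energy in electronic energy at B3LYP-D3/TZVP in the gas phase (between the molecules of the two sides, each as the data set optimised it on its own) on channel 1, -22.9 kcal/mol, is lower than that on channel 2, -20.5 kcal/mol. On the barriers themselves: the blind forecast that channel 1 would have the lower barrier holds: the barrier in electronic energy at B3LYP-D3/TZVP in the gas phase (above the separate reactants, each as the data set optimised it on its own) on channel 1, 55.5 kcal/mol, is lower than that on channel 2, 58.2 kcal/mol. The calculation finds that the barrier in electronic energy at B3LYP-D3/TZVP in the gas phase (above the separate reactants, each as the data set optimised it on its own) of channel 2 lies 2.7 kcal/mol above that of channel 1. No winner is named among these channels: the data set holds further channels from this reactant that are not told here. On the size of the gap: the blind forecast of 4.0 kcal/mol for the gap by which channel 1 would lie below the other, both barriers taken in electronic energy at B3LYP-D3/TZVP in the gas phase (above the separate reactants, each as the data set optimised it on its own), came out 1.3 kcal/mol too large, which counts as a hit.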